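What happens to the bonds when acetic acid and carbodiimide react, and how high is the barrier of that step?

The ring of atoms in which the bonds change is the one to read off this reaction: `C[C:1](O)=[O:4].N=[C:7]=[NH:2]>>[H]/N=[C:7]1\[O:4][C:1](C)(O)[NH:2]1`. A carbon-nitrogen bond forms, a carbon-oxygen bond forms, a carbon-nitrogen double bond becomes a single bond and a carbon-oxygen double bond becomes a single bond: this pattern the step shares with the other members of its class, steps that start from two molecules, all from a public data set, all recomputed at one level. The sorting looks at the changing bonds and at which of them share an atom, at nothing beyond in the molecules; the members hold up to 9 non-hydrogen atoms.

Acetic acid is the first molecule: C1 is its carbonyl carbon, joined by a double bond to O4 and by single bonds to a methyl group and a hydroxyl group. The second molecule is the parent carbodiimide, a chain of three heavy atoms. C7 stands in the middle of that chain, with a double bond to N2 and a double bond to the second nitrogen, and each nitrogen bears one hydrogen. The four reacting atoms are those of two double bonds, C1-O4 in the acid and N2-C7 in the carbodiimide, and at the saddle point they form a ring of four atoms. The new bond C1-N2 forms between the carbonyl carbon and the nitrogen. The new bond O4-C7 forms between the carbonyl oxygen and the central carbon. C1-O4 drops to a single bond, and N2-C7 drops to a single bond. The product has a four-membered ring of C1, O4, C7 and N2, in which oxygen and nitrogen alternate with carbon. C1 now bears four single bonds, to the methyl group, the hydroxyl group, O4 and N2. C7 now bears single bonds to O4 and N2 and a double bond to the nitrogen outside the ring.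

One level throughout, B3LYP-D3(BJ)/def2-SVP, geometries and harmonic frequencies included; 298.15 K, ideal gases at 1 atm each; in this class two molecules meet at the saddle point; each barrier is taken from the separated molecules. A Gibbs free energy of activation adds to the electronic barrier the changes in zero-point energy, thermal enthalpy and, times minus the temperature, entropy. This step has an electronic barrier of 40.3 kcal/mol; in free energy it stands at 53.1 kcal/mol: a correction of +12.8 kcal/mol. By itself the entropy term is +12.4 kcal/mol: two molecules that moved freely are one unit at the saddle point, and that motion is now vibration. 46 steps of the class are counted: their median correction is +14.1 kcal/mol, and four of five run from +12.8 kcal/mol to +15.1 kcal/mol; this step's correction lies at the lower end of that range. For a further step of the class: its electronic barrier plus 14.1 kcal/mol, margin 1.3 kcal/mol: enough in at least four of five counted steps. The rule's answer for this step is 54.4 kcal/mol, the calculated barrier 53.1 kcal/mol; they part by 1.3 kcal/mol: inside the margin.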